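`C[C:1]1(C)[CH:6]=[CH:9][CH:7]=[CH:8][S:5]1>>C[C:1](C)=[CH:6]/[CH:9]=[CH:7]\[CH:8]=[S:5]`

`C[C:1]1(C)[S:5][CH:8]=[CH:7][CH:9]=[C:6]1C(F)(F)F>>C[C:1](C)=[C:6](C(F)(F)F)/[CH:9]=[CH:7]\[CH:8]=[S:5]`

One class holds both reactions shown: taken from left to right as drawn, either one is a six-electron ring opening of a 2H-thiopyran, in which the bond from sulfur to the saturated ring carbon breaks, to an open-chain thiocarbonyl compound with a cis middle double bond.

The two reactions differ at one position: C6 bears a hydrogen atom in the hydrogen member and a trifluoromethyl group in the trifluoromethyl member. On the left-hand side of each stands a six-membered ring made up of S5, C1, C6, C9, C7 and C8, with double bonds at C6-C9 and C7-C8. On the right-hand side stands an open chain of the same six atoms, with C1 at one end and S5 at the other. S5-C1 breaks in both members, and with it the ring is gone. S5-C8 rises to a double bond, as do C1-C6 and C9-C7. C6-C9 drops to a single bond, as does C7-C8. The changed group stands on C6 on both sides. That carbon is itself an atom whose bonds change, through C1-C6 and C6-C9, and on the left-hand side it is bonded to C1, the ring carbon that carries S5. On the right-hand side the group stands on the inner carbon of the C1-C6 double bond, and C9, C7 and C8 lie between C6 and S5.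

Reaction energies are ranked with their signs, the more negative being the lower, and not ranked at 1.0 kcal/mol or less apart; what is compared throughout is the electronic reaction energy in the gas phase; reactants and products keep the structures optimised at B3LYP-D3(BJ)/def2-SVP, at whichever level their energy is computed; either member's reaction energy is a difference between the reactant and the product, each at its lowest located minimum: right-hand side less left-hand side.

The reaction energies at B3LYP/def2-SVP are 6.4 kcal/mol (the hydrogen member) and 16.2 kcal/mol (the trifluoromethyl member); the two differ by 9.8 kcal/mol, with the hydrogen member the lower.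

Taken at B3LYP-D3(BJ)/def2-SVP, the reaction energy is 10.9 kcal/mol in the hydrogen member's case and 19.1 kcal/mol in the trifluoromethyl member's; the two differ by 8.2 kcal/mol, with the hydrogen member the lower.

Subtracting the hydrogen member's reaction energy from the trifluoromethyl member's gives the energy of a formal exchange: the trifluoromethyl member's reaction forwards, the hydrogen member's backwards.

Putting B3LYP-D3(BJ)/def2-SVP in place of B3LYP/def2-SVP shifts the hydrogen member's reaction energy by +4.5 kcal/mol and the trifluoromethyl member's by +2.9 kcal/mol; the difference reads +9.8 kcal/mol at B3LYP/def2-SVP and +8.2 kcal/mol at B3LYP-D3(BJ)/def2-SVP and so changes by 1.6 kcal/mol.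

Within the class (263 counted pairs from 242 reactions), a pair's difference changes by a median of 0.3 kcal/mol, against 3.0 kcal/mol for a reaction energy alone, both as sizes; in eight pairs out of ten the change is 1.5 kcal/mol or less; for the 220 pairs that can be ranked at B3LYP/def2-SVP, the ranking at B3LYP-D3(BJ)/def2-SVP is the same in 215, reversed in none and too close to call in 5; this pair is part of that count.

For one more pair from the class, take the difference as it stands at B3LYP/def2-SVP and use that value at B3LYP-D3(BJ)/def2-SVP: eight pairs out of ten stay within 1.5 kcal/mol; the ranking is kept in 215 of 220 ranked pairs; the 0.3 kcal/mol of a difference compares with 3.0 kcal/mol for a reaction energy on its own: at least double; agreement between the two settings is counted; the accuracy of either level is a separate matter.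

The rule, applied to this pair, misses by 1.6 kcal/mol, outside the 1.5 kcal/mol allowed; the hydrogen member stays the lower member, at B3LYP/def2-SVP and at B3LYP-D3(BJ)/def2-SVP.

How often such an estimate holds was counted on some computed cases of the class; for further cases it may hold less often.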